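What could the forecaster see, and what not? It saw the drawn structures, the list of bonds that change, and the question put to it. It saw no energy, no length and no bond order. The reaction as drawn is `CC[C:1](C)=[N+:2]=[N-:7].FC(F)(F)[C:6]#[CH:4]>>CC[C@:1]1(C)[N:2]=[N:7][C:6](C(F)(F)F)=[CH:4]1`. As for names, partner A is `CC[C:1](C)=[N+:2]=[N-:7]`, which bears C1, N2 and N7, and partner B is `[CH:4]#[C:6]C(F)(F)F`, which bears C4 and C6. The drawing shows that C1-C4 forms and N7-C6 forms, so a ring closes. C1 carries a methyl and an ethyl group, C6 carries the trifluoromethyl group, and C4 carries only hydrogen.

From these structures the forecaster reasoned that the filled frontier orbital of the diazo compound would be concentrated on its carbon end. It reasoned that the two alkyl groups would push that orbital up further. The trifluoromethyl group was thought to draw electron density out of the triple bond, and the forecaster assumed that the bigger empty-orbital coefficient would lie on the unsubstituted carbon. The forecaster concluded that the carbon end would reach across first and that the nitrogen end would trail. It therefore expected a carbon-carbon distance clearly below the nitrogen-carbon distance at the saddle point. The forecaster judged the two molecules a well-matched pair and thought that the climb should stay within easy reach. It also expected a great release of energy, since two pi bonds would be traded for two sigma bonds and a ring. The forecaster argued that this release should push the saddle point toward the reactant side.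

What has to be known first? The geometry at the saddle point, where the reacting atoms form a ring of five atoms. How far apart are the two carbon atoms there? The optimised structure has C1-C4 measuring 2.26 Å at the transition state. On this distance, the forecast of 2.22 Å for C1-C4 came out 0.04 Å too short, which counts as a hit. What of the nitrogen end? The same structure shows N7-C6 measuring 2.41 Å. The forecast of 2.60 Å for N7-C6 came out 0.19 Å too long. For scale, the finished ring has C1-C4 measuring 1.50 Å at the product end of the path and N7-C6 measuring 1.43 Å.

Distances alone do not say how much bonding is present. A measure is needed, and here the charges are IAO charges and the bond orders are of Wiberg's kind, in the IAO basis, at B3LYP-D3(BJ)/def2-SVP. By that measure C1-C4 has made 27% of its change in bond order at the transition state, and N7-C6 has made 18% of its change in bond order. For the pair, the two forming bonds have made 22% of their change in bond order on average. Where on the path does the saddle point then lie? The blind forecast that the transition state would be early holds: the saddle point is early.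

Does charge pass between the molecules on the way? In the calculation partner A has given up 0.19 e of charge at the transition state, and partner B has taken up 0.19 e of charge at the transition state. Which orbital pairing lies closer in energy? For the frontier orbitals, the gap from the HOMO of partner A to the LUMO of partner B at B3LYP-D3(BJ)/def2-SVP, 5.0 eV, is smaller than the gap from the HOMO of partner B to the LUMO of partner A at B3LYP-D3(BJ)/def2-SVP, 7.8 eV.

Now the height of the climb. A convention must be fixed: barriers are counted from the separated molecules; unless something else is named they are given in electronic energy, in the gas phase, at ωB97M-V/def2-TZVP//B3LYP-D3(BJ)/def2-SVP. What does it cost to bend each molecule into its shape at the saddle point, and what comes back? Here the 11.5 kcal/mol of electronic energy to distort partner A, the 7.8 kcal/mol of electronic energy to distort partner B and the electronic interaction energy of -16.1 kcal/mol between them add up to the barrier of 3.2 kcal/mol in electronic energy above the separated molecules at B3LYP-D3(BJ)/def2-SVP in the gas phase. How strongly does the surrounding medium matter? For one model, going from the gas phase to the SMD (solvation model based on density) continuum model of acetonitrile at B3LYP-D3(BJ)/def2-SVP, in electronic energy, lowers the barrier, counted from the separated molecules, by 1.4 kcal/mol. And the energy of the whole reaction? Between the two sides the calculation finds a reaction energy of -65.2 kcal/mol in electronic energy between the separate, relaxed molecules of the two sides at ωB97M-V/def2-TZVP//B3LYP-D3(BJ)/def2-SVP in the gas phase. How much does the answer depend on the method chosen? One alternative yields a 9.2 kcal/mol barrier in electronic energy above the separated molecules at B3LYP/6-31G(d)//B3LYP-D3(BJ)/def2-SVP in the gas phase. Another yields a 7.0 kcal/mol barrier in electronic energy above the separated molecules at M06-2X/def2-TZVP//B3LYP-D3(BJ)/def2-SVP in the gas phase. The reference method leaves a 5.8 kcal/mol barrier in electronic energy above the separated molecules at ωB97M-V/def2-TZVP//B3LYP-D3(BJ)/def2-SVP in the gas phase. Against that value, the blind forecast of 11.0 kcal/mol for the barrier in electronic energy above the separated molecules at ωB97M-V/def2-TZVP//B3LYP-D3(BJ)/def2-SVP in the gas phase came out 5.2 kcal/mol too high.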